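Swap the group on one azide nitrogen from methylsulfonyl to allyl, touch nothing else: how far does the barrier to closing the ring move?

Here is the reaction as drawn for the methylsulfonyl member: `CS(=O)(=O)[N:2]=[N+:8]=[N-:3].FC(F)[C:5]#[CH:7]>>CS(=O)(=O)[n:2]1[n:8][n:3][c:5](C(F)F)[cH:7]1`. The azide on its own is `CS(=O)(=O)N=[N+]=[N-]`, and the allyl member has `C=CCN=[N+]=[N-]` in its place; the alkyne partner in both reactions is `C#CC(F)F`.

Go through the labels atom by atom. N2 carries the varied group, N8 is the middle nitrogen, and N3 is the far end of the azide. On the alkyne, C5 carries the difluoromethyl group and C7 carries the hydrogen. Two bonds form, N2-C7 and N3-C5, and a five-membered ring closes, with the old triple bond C7-C5 now inside it. The varied group stands directly on N2, an atom that gains a bond. N3, the other nitrogen that gains one, sits at the far end of the azide, two bonds away from N2.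

That leaves plain questions for anyone planning such a coupling. Does the barrier move at all? Does the bond at N2 change its length from one member to the other while the bond at N3 stays put, or do both shift? Does either new bond get ahead of its partner? And where does each reaction finish once the ring stands?

Start with the barrier. On energies, the level is ωB97M-V/def2-TZVP//B3LYP-D3(BJ)/def2-SVP in the gas phase, the energies are given in electronic energy and a barrier is counted from the separated molecules, unless something else is named. Between the two azides, from the methylsulfonyl member to the allyl member the barrier in electronic energy above the separated molecules at ωB97M-V/def2-TZVP//B3LYP-D3(BJ)/def2-SVP in the gas phase goes down by 1.6 kcal/mol, from 18.3 kcal/mol to 16.7 kcal/mol.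

Next come the two transition states. As for the measure of bond change, bond orders are Wiberg bond orders in the IAO basis, at B3LYP-D3(BJ)/def2-SVP. In the calculation, the transition state is early in both members.

The group sits on N2. The bond to check is N2-C7, then N3-C5 at the far end of the azide. Set across the two members, the two members are about the same in the N2-C7 distance, the N3-C5 distance, the share of its change in bond order that N2-C7 has made and the share of its change in bond order that N3-C5 has made, all at the transition state.

Now each member on its own, with its two new bonds measured against each other. N2-C7 at the transition state of the methylsulfonyl member, 2.15 Å, is shorter than N3-C5, 2.19 Å, and at the transition state of the methylsulfonyl member, N2-C7 and N3-C5 are about equally far along. Then the allyl member, read the same way. N3-C5 at the transition state of the allyl member, 2.22 Å, is longer than N2-C7, 2.16 Å, and at the transition state of the allyl member, N2-C7 and N3-C5 are about equally far along.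

Now the end of the road, with the finished ring and the separate starting molecules in view. The reaction energy in electronic energy between the separate, relaxed molecules of the two sides at ωB97M-V/def2-TZVP//B3LYP-D3(BJ)/def2-SVP in the gas phase for the methylsulfonyl member, -69.7 kcal/mol, is higher than that for the allyl member, -80.1 kcal/mol.

The geometries have their own method, and the barrier can be read there as well. The barrier in electronic energy above the separated molecules at B3LYP-D3(BJ)/def2-SVP in the gas phase for the allyl member, 11.0 kcal/mol, is lower than that for the methylsulfonyl member, 12.5 kcal/mol.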